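Question: in `C/[N:6]=[C:7](\C(F)(F)F)[CH-:8][N+:2]#[C:5]C1CCCC1>>C[n:6]1[c:7](C(F)(F)F)[cH:8][n:2][c:5]1C1CCCC1`, C5-N6 has to be made and no bond has to be broken outright; what else changes among the bonds, and how high is the barrier of this step?

As drawn, from left to right, this step is a ring closure of a C-imidoyl nitrile ylide to an imidazole.

The reactant is one open chain that runs N6, C7, C8, N2, C5, and the two ends of that chain are the atoms to be joined. N6 carries a methyl group and has a double bond to C7. C7 carries a trifluoromethyl group and has a single bond to C8. C8 carries one hydrogen and the formal negative charge. N2 holds the formal positive charge, with a single bond to C8 and a triple bond to C5. C5 carries a cyclopentyl ring and nothing else besides N2.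

C5-N6 closes the chain into the five-membered ring of the imidazole, the new feature of the product. Written with localised bonds, the ring shows further changes: C8-C7 rises to a double bond, C7-N6 drops to a single bond, and C5-N2, a triple bond in the reactant, is a double bond. Both formal charges are absent from the product. N6 now has three single bonds, and N2 bears no substituent, with its two ring bonds alone.

In the steps of this class one molecule passes through the saddle point; either barrier is a height above the reactant at its lowest located minimum; energies, harmonic frequencies and geometries are from B3LYP-D3(BJ)/def2-SVP, the gas ideal, 1 atm, 298.15 K. The Gibbs free energy of activation is the electronic barrier plus the changes in zero-point energy and thermal enthalpy, plus the entropy term, which is minus the temperature times the change in entropy. In free energy the barrier of this step reads 2.6 kcal/mol, in electronic energy 1.6 kcal/mol: they differ by the correction, +1.0 kcal/mol. A lone molecule gives up neither its translation nor much of its rotation on the way up, so the entropy term stays small: +1.9 kcal/mol. 77 of this class's steps give a median correction of +0.6 kcal/mol; their middle four fifths span +0.1 kcal/mol to +1.2 kcal/mol; the step told here lies inside that range. Once 0.6 kcal/mol was added, the electronic barrier came within the margin, 0.6 kcal/mol, of the barrier in free energy in at least four of five counted steps; estimate a further step likewise. This step's own sum, 2.2 kcal/mol, misses the computed 2.6 kcal/mol by 0.4 kcal/mol: inside the margin.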